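The forecaster in this case had the structures, the bonds that change, the level, the medium and the question asked; no number of the calculation reached it. The reaction as drawn is `c1(ccc(-c2c(c([c:9](nn2)[O-:2])C#N)-c2ccc(cc2)Br)cc1)Br.[Br:7][CH2:4]C=C>>C(c1c(c(-c2ccc(cc2)Br)nn[c:9]1[O:2][CH2:4]C=C)-c1ccc(Br)cc1)#N.[Br-:7]`. The substrate is an anion with its formal charge on O2, which is bonded to C9. The ring that holds C9 carries two adjacent nitrogens, a cyano group and two bromophenyl groups. In the allyl bromide, Br7 is bonded to C4, the carbon next to the vinyl group. Across the reaction, O2-C4 forms and C4-Br7 breaks.

The step is a substitution of halide by an aryloxide.

The forecaster pictured O2 attacking C4 from the back and expelling bromide. It reasoned that the charge of this anion would be spread over the ring with its two nitrogens and onto the cyano group. That should make O2 a weak nucleophile, and it should raise the barrier above that of a localized alkoxide. The forecaster expected the vinyl group to take something off the barrier through overlap of its pi system with C4, and bromide should be a good leaving group. The forecaster concluded with a single figure for the barrier. The forecaster assumed a small driving force and judged the transition state to be roughly central. It guessed one distance for the forming O2-C4 bond and one for the stretched C4-Br7 bond.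

Energies and structures are those of OrbMol v2, which is a neural network potential. For all that follows, counting starts at the two partners' complex, in gas-phase electronic energy, if nothing else is said.

How high is the step? This substitution has a barrier that comes to 17.5 kcal/mol. The blind guess of 13.0 kcal/mol for the barrier lay 4.5 kcal/mol too low. The barrier belongs to one starting conformer.

The saddle point itself comes next, with the three atoms that take part in the substitution. Its optimised geometry has O2-C4-Br7 at 165° in the transition structure. GFN2-xTB gave charges and Wiberg bond orders. The two bonds drawn as changing carry a bond order of 0.38 for O2-C4 at the saddle and a bond order of 0.36 for C4-Br7. The link between the ring and the oxygen appears with a bond order of 1.40 for C9-O2.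

What remains is the distances, and the new bond is the one to take up now. The optimised structures give O2-C4 of length 1.47 Å at the end of the path and an O2-C4 distance of 1.93 Å at the saddle point. The forecast of 2.02 Å for O2-C4 came out 0.09 Å too long.

The bond to bromine is the other distance in question. For this bond the calculation returns C4-Br7 at 1.98 Å at the path's start and a C4-Br7 distance of 2.63 Å in the transition structure. The guess of 2.38 Å for C4-Br7 ended up 0.25 Å too short. The potential imitates ωB97M-V in def2-TZVPD.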